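In the step `C/[C:10](=[CH:3]/[NH2:7])[CH:5]([NH2:1])[CH2:2]C>>[H]/[N:7]=[CH:3]/[C:10](C)=[CH:5]\[NH2:1].C[CH3:2]`, one bond has to be made, C2-H7, and two have to be broken, N7-H7 and C5-C2. The hydrogen H7 leaves N7 and ends on C2, the methylene carbon of the ethyl group on C5, and this ethyl group departs from C5 as ethane, `C[CH3:2]`. In the drawn structures, N7-C3 rises to a double bond, C10-C3 drops to a single bond and C5-C10 rises to a double bond. What stays behind is `[H]/[N:7]=[CH:3]/[C:10](C)=[CH:5]\[NH2:1]`, which keeps the amino group on C5 and the methyl group on C10. At the saddle point, six of the seven named atoms, C2, C5, C10, C3, N7 and H7, form a ring. The seventh, N1, lies outside that ring. The saddle point and the minima on both sides were optimised at B3LYP-D3(BJ)/def2-SVP in the gas phase, and the other three levels are single points on those structures. How high does this saddle point stand above the reactant end of the path? What does the reaction energy come to? And how far do these numbers differ from one level to the next? For the energies, what follows is electronic energy at B3LYP-D3(BJ)/def2-SVP in the gas phase wherever nothing else is named, with each barrier counted from the minimum at the reactant end of the path. The geometry's own level assigns the step a barrier of 53.4 kcal/mol in electronic energy above the minimum at the reactant end of the path at B3LYP-D3(BJ)/def2-SVP in the gas phase. For the whole step it yields a -2.3 kcal/mol reaction energy in electronic energy between the minima at the two ends of the path at B3LYP-D3(BJ)/def2-SVP in the gas phase. The first single point uses the same basis set as the geometry's own level, and it assigns the step a barrier of 54.8 kcal/mol in electronic energy above the minimum at the reactant end of the path at B3LYP/def2-SVP//B3LYP-D3(BJ)/def2-SVP in the gas phase. In electronic energy in the gas phase, the change from B3LYP-D3(BJ)/def2-SVP to B3LYP/def2-SVP//B3LYP-D3(BJ)/def2-SVP raises the barrier, counted from the minimum at the reactant end of the path, by 1.4 kcal/mol. The whole step then carries a -4.5 kcal/mol reaction energy in electronic energy between the minima at the two ends of the path at B3LYP/def2-SVP//B3LYP-D3(BJ)/def2-SVP in the gas phase. The last two levels share another basis set. The first of this pair assigns the step a barrier of 62.0 kcal/mol in electronic energy above the minimum at the reactant end of the path at M06-2X/def2-TZVP//B3LYP-D3(BJ)/def2-SVP in the gas phase. In electronic energy in the gas phase, the change from B3LYP-D3(BJ)/def2-SVP to M06-2X/def2-TZVP//B3LYP-D3(BJ)/def2-SVP raises the barrier, counted from the minimum at the reactant end of the path, by 8.5 kcal/mol. For the whole step the calculation returns a 3.5 kcal/mol reaction energy in electronic energy between the minima at the two ends of the path at M06-2X/def2-TZVP//B3LYP-D3(BJ)/def2-SVP in the gas phase. The second of the pair assigns the step a barrier of 62.8 kcal/mol in electronic energy above the minimum at the reactant end of the path at ωB97M-V/def2-TZVP//B3LYP-D3(BJ)/def2-SVP in the gas phase. In electronic energy in the gas phase, the change from B3LYP-D3(BJ)/def2-SVP to ωB97M-V/def2-TZVP//B3LYP-D3(BJ)/def2-SVP raises the barrier, counted from the minimum at the reactant end of the path, by 9.3 kcal/mol. The whole step here carries a 3.2 kcal/mol reaction energy in electronic energy between the minima at the two ends of the path at ωB97M-V/def2-TZVP//B3LYP-D3(BJ)/def2-SVP in the gas phase.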